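Which bonds have to be made and broken in `C=CC[N:9]=[N+:5]=[N-:7].C[C:2]#[C:4]Br>>C=CC[n:9]1[n:5][n:7][c:2](C)[c:4]1Br`?

The step drawn here, read from left to right, is a 1,3-dipolar cycloaddition of an azide to an alkyne.

Two bonds have to be made, N9-C4 and N7-C2. Neither exists on the left of the arrow: N9 and N7 are the two end nitrogens of one molecule, and C4 and C2 are the two carbons of a triple bond in the other. Nothing is drawn as breaking outright. Three bonds stay between the same atoms and give up bond order: N9-N5 and N5-N7, both drawn double in the azide, and C4-C2, drawn triple in the alkyne.

Now take the two molecules in turn. The azide is allyl azide, a chain of three nitrogens. N9 carries the allyl group through its methylene carbon, N5 in the middle carries the formal positive charge, and N7 at the open end carries the formal negative charge and bears no substituent. The allyl group ends in a carbon-carbon double bond that has no label and is drawn unchanged on the right. The alkyne has one substituent at each end of its triple bond: C2 bears a methyl group and C4 a bromine atom.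

At the saddle point the reacting atoms N9, N5, N7, C2 and C4 form a ring of five atoms. What is new on the right is a five-membered ring of three nitrogens and two carbons, closed by N9-C4 and N7-C2, with the formal charges gone. This ring bears the allyl group on N9, bromine on C4 and methyl on C2, while N5 and N7 bear no substituent.

Counted from the separated molecules: electronic energies, gas phase, geometries from B3LYP-D3(BJ)/def2-SVP throughout. This step's barrier reads 14.3 kcal/mol at B3LYP-D3(BJ)/def2-SVP and 18.3 kcal/mol at B3LYP-D3(BJ)/def2-TZVP, a move by +4.0 kcal/mol. In its class, 125 steps computed alike, the same change comes to +3.6 kcal/mol in the median and to between +3.0 kcal/mol and +4.8 kcal/mol in eight of ten: this step lies inside that span. A next step of this class computed alike: its barrier at B3LYP-D3(BJ)/def2-SVP plus the class's median, give or take 1.2 kcal/mol, is what to expect at B3LYP-D3(BJ)/def2-TZVP: it held in eight of ten or more of these steps. On this step itself 14.3 kcal/mol with the median added gives 17.9 kcal/mol, 0.4 kcal/mol from the 18.3 kcal/mol at B3LYP-D3(BJ)/def2-TZVP: within that allowance.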